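For the step `c1ccc([N+:9](=[CH2:4])[O-:6])cc1.C[C:2](C(F)(F)F)=[CH2:8]>>C[C@:2]1(C(F)(F)F)[CH2:4][N:9](c2ccccc2)[O:6][CH2:8]1`, how high is the barrier, how long are the forming bonds at the transition state, and how far along the path does that transition state lie?

The forecaster could see the two structures, the bonds that change and the question asked; it could see no number of the calculation. As drawn, from left to right, this step is a 1,3-dipolar cycloaddition of a nitrone to an alkene. Partner A is `[CH2:4]=[N+:9]([O-:6])c1ccccc1`, which bears C4, O6 and N9, and partner B is `[CH2:8]=[C:2](C)C(F)(F)F`, which bears C2 and C8. Partner A carries C4 and O6 on N9, and partner B has C2 and C8 joined by a double bond. C2 bears a methyl group and the trifluoromethyl group, and C8 is a methylene end. Two bonds form, C4-C2 and O6-C8, and they close a five-membered ring of C2, C4, N9, O6 and C8.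

The forecaster reasoned that the trifluoromethyl group would pull electron density from the alkene and leave C8 the more electron-poor end. It reasoned that O6 would be the nucleophilic end of the dipole and should bond to C8. C4 would then have to bond to the fully substituted centre C2, and the forecaster expected that bond to be the harder one to make. The forecaster expected C4-C2 to be clearly longer than O6-C8 at the transition state. The forecaster judged that the pull of the trifluoromethyl group and the cost of the quaternary centre would offset each other in the barrier. It concluded that both forming bonds would still be long at the transition state and that the transition state would be early.

The calculation locates a saddle point with a single imaginary frequency of 356i cm-1. The optimised structure has C4-C2 measuring 2.23 Å at the transition state. The forecast of 2.35 Å for C4-C2 was 0.12 Å too long, which counts as a hit. The oxygen end shows O6-C8 measuring 2.09 Å. The forecast of 2.05 Å for O6-C8 was 0.04 Å too short, which counts as a hit.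

Next comes the progress of the bonds. The bond orders are of Wiberg's kind, in the IAO basis and the charges are IAO charges, at B3LYP-D3(BJ)/def2-SVP. The forming bonds show a C4-C2 bond order of 0.34 at the transition state and an O6-C8 bond order of 0.36. Within the partners the calculation shows a C4-N9 bond order of 1.37, a C2-C8 bond order of 1.49 and an N9-O6 bond order of 1.21. C4-C2 has covered 36% of the way to its product bond order, and O6-C8 has covered 37% of the way to its product bond order. The two forming bonds have made 36% of their change in bond order on average. The blind forecast that the transition state would be early holds: this is an early transition state. O6-C8 and C4-C2 are about equally far along at the transition state. Along the path O6-C8 and C4-C2 change together, and along the path the bonds change in one stage. The new ring has C4-C2 measuring 1.56 Å at the product end of the path and O6-C8 measuring 1.43 Å.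

The orbitals and the charges come next. The gap from the HOMO of partner A to the LUMO of partner B at B3LYP-D3(BJ)/def2-SVP, 5.6 eV, is smaller than the gap from the HOMO of partner B to the LUMO of partner A at B3LYP-D3(BJ)/def2-SVP, 6.3 eV. Across the two partners, partner A has given up 0.03 e of charge at the transition state, and partner B has taken up 0.03 e of charge at the transition state.

Now the energies. Unless something else is named, an energy here is an electronic energy at ωB97M-V/def2-TZVP on geometries from B3LYP-D3(BJ)/def2-SVP in the gas phase and a barrier is counted from the complex of the two partners. The electronic distortion energy of partner A at B3LYP-D3(BJ)/def2-SVP in the gas phase, 10.4 kcal/mol, and that of partner B, 9.9 kcal/mol, are about the same. Against that distortion stands an electronic interaction energy of -18.4 kcal/mol between the two distorted partners at the transition state at B3LYP-D3(BJ)/def2-SVP in the gas phase. In the calculation the path ends with a -33.7 kcal/mol reaction energy in electronic energy between the minima at the two ends of the path at ωB97M-V/def2-TZVP//B3LYP-D3(BJ)/def2-SVP in the gas phase. The climb to the saddle point comes out as a barrier of 13.4 kcal/mol in electronic energy above the complex of the two partners at ωB97M-V/def2-TZVP//B3LYP-D3(BJ)/def2-SVP in the gas phase. The blind forecast of 17.5 kcal/mol for the barrier in electronic energy above the complex of the two partners at ωB97M-V/def2-TZVP//B3LYP-D3(BJ)/def2-SVP in the gas phase was 4.1 kcal/mol too high.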